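`Clc1ccccc1-c1ccc([C:4]2=[CH:2][C:8](=[O:5])[C:10](=[O:3])[O:6]2)cc1`

The five-membered ring of the reactant is built from C4, C2, C8, C10 and O6. C4 carries a benzene ring whose para position bears an ortho-chlorophenyl ring, and C4 is drawn double-bonded to C2, which holds the one hydrogen of the ring. C8 bears the carbonyl oxygen O5 and is bonded to C10, which bears the carbonyl oxygen O3. O6 links C10 back to C4, closing the ring. The two carbonyl groups stand on neighbouring ring atoms, and C10 lies between C8 and the ring oxygen.

The step as drawn is `Clc1ccccc1-c1ccc([C:4]2=[CH:2][C:8](=[O:5])[C:10](=[O:3])[O:6]2)cc1>>Clc1ccccc1-c1ccc([C:4]([CH:2]=[C:8]=[O:5])=[O:6])cc1.[C-:10]#[O+:3]`. On the right stand an open chain and carbon monoxide. The ring has opened, and the two bonds that break, O6-C10 and C10-C8, are the two ring bonds of C10. C10 leaves with O3 as carbon monoxide, and C10-O3, a double bond in the reactant, is drawn there as a triple bond. O6 stays on C4, and O6-C4 rises to a double bond. C4 is now the carbon of an aryl ketone. C2-C4 drops to a single bond, while C8-C2 rises to a double bond. C8 keeps O5, and the chain end made of C2, C8 and O5 is a ketene. The chlorinated biaryl group comes through unchanged: none of its bonds stands among those that change. The drawings fix both ends of the step and say nothing of the energy between them. How high is the saddle point between the ring and these two products?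

Each number in a solvent rests on single points at the gas-phase geometries, in electronic energy at B3LYP-D3(BJ)/def2-SVP, and is set against the gas phase; the barrier is counted from the minimum at the reactant end of the path; up to 0.5 kcal/mol counts as about the same. The calculation assigns this ring opening a barrier of 28.6 kcal/mol in the gas phase. In the conductor-like model acetonitrile raises the barrier by 3.4 kcal/mol and toluene raises it by 1.9 kcal/mol. In SMD acetonitrile raises the barrier by 4.6 kcal/mol and toluene raises it by 3.0 kcal/mol. For acetonitrile SMD leaves the barrier 1.2 kcal/mol above the conductor-like model's, the larger of the two gaps between the models. By charge is meant the IAO charge. The labelled atoms are C2, C4, C8 and C10 with the oxygens O3, O5 and O6, and at them O6-C10 and C10-C8 break, O6-C4 and C8-C2 rise to double bonds, C2-C4 drops to a single bond, and C10-O3 ends as the triple bond of carbon monoxide. Signs aside, the labelled atoms bear about as much charge at the transition state as at the reactant end of the path. Take 100 steps computed alike whose labelled atoms bear about as much charge, signs aside, at the transition state: acetonitrile in the conductor-like model lowers the barrier in 46 of them, leaves it about the same in 36 and raises it in 18; this step is among the 18 with the higher barrier; in SMD acetonitrile raises this step's barrier.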